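On seeing `[NH3:4]` next to `C=CC[N:2]=[O:3]`, the forecaster thought of a single addition across the nitroso group, run through a small ring. The forecaster pictured N4 going onto N2 while H4 is passed over to O3. The drawn structures show the rest: N2-N4 forms, O3-H4 forms, N4-H4 breaks, and N2-O3 drops to a single bond, which gives `C=CCN(N)O`.

The forecaster reasoned that the attack on the nitroso nitrogen should be the easy part. It reasoned that the hydrogen would have to travel along a short edge of the ring at a bent angle, and that this shift should carry the cost. The forecaster judged the nitroso pi bond to be weak, which it thought should help somewhat. The forecaster assumed that the allyl group would matter hardly at all, since its double bond was thought to be out of conjugation with the nitroso group. With no second molecule to shuttle the hydrogen, the forecaster expected a climb that such help would have spared. For the geometry, the forecaster expected N2-N4 to be partly made and H4 to sit about midway between N4 and O3. From these two thoughts the forecaster concluded that the transition state would be central.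

Now to the calculation. To fix the names, partner A is `[NH3:4]`, which bears H4 and N4, and partner B is `C=CC[N:2]=[O:3]`, which bears N2 and O3. At the saddle point the reacting atoms form a ring of four atoms. The optimised structure there has N2-N4 measuring 1.56 Å at the transition state, to be set against N2-N4 measuring 1.43 Å at the product end of the path. The blind forecast of 1.70 Å for N2-N4 at the transition state came out 0.14 Å too long, which counts as a hit. The hydrogen comes next: the same structure shows O3-H4 measuring 1.50 Å and N4-H4 measuring 1.15 Å, where ammonia started with N4-H4 measuring 1.02 Å at the reactant end of the path. On the position of H4 relative to oxygen, the blind forecast of 1.30 Å for O3-H4 at the transition state came out 0.20 Å too short.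

How far has each bond come? A word on the measures: the bond orders are of Wiberg's kind, in the IAO basis and the charges are IAO charges, at B3LYP-D3(BJ)/def2-SVP. By that count N2-N4 has made 86% of its change in bond order at the transition state, while O3-H4 has made 31% of its change in bond order and N4-H4 has made 34% of its change in bond order. Across the set, on average the three forming and breaking bonds stand at 50% of their change in bond order. The blind forecast that the transition state would be central holds: the saddle point is central. Charge has moved as well: partner A has given up 0.50 e of charge at the transition state. On oxygen the calculation finds O3 with a charge of -0.25 e at the reactant end of the path and O3 with a charge of -0.62 e at the transition state.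

What does the ring cost? For the energies, unless something else is named, an energy here is an electronic energy at ωB97M-V/def2-TZVP on geometries from B3LYP-D3(BJ)/def2-SVP in the gas phase, and a barrier is counted from the separated molecules. Splitting the climb into parts, the 12.0 kcal/mol of electronic energy to distort partner A, the 20.6 kcal/mol of electronic energy to distort partner B and the electronic interaction energy of 6.6 kcal/mol between them add up to the barrier of 39.2 kcal/mol in electronic energy above the separated molecules at B3LYP-D3(BJ)/def2-SVP in the gas phase. The reference value for the step is a 41.1 kcal/mol barrier in electronic energy above the separated molecules at ωB97M-V/def2-TZVP//B3LYP-D3(BJ)/def2-SVP in the gas phase. Regarding the height, the blind forecast of 32.0 kcal/mol for the barrier in electronic energy above the separated molecules at ωB97M-V/def2-TZVP//B3LYP-D3(BJ)/def2-SVP in the gas phase came out 9.1 kcal/mol too low.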